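At the reactant end of the path, before any bond has started to change, there are two separate molecules. The reaction as drawn is `C[c:11]1[n:7][cH:3][cH:8][n:4][n:5]1.C[C:2](C1CC1)=[CH2:10]>>C[C@:11]12[N:7]=[CH:3][C@H:8]([N:4]=[N:5]1)[CH2:10][C@@:2]2(C)C1CC1`. The step drawn here, read from left to right, is a Diels-Alder reaction of an azine with an alkene.

The azine is `C[c:11]1[n:7][cH:3][cH:8][n:4][n:5]1`, a six-membered ring of three nitrogen atoms and three carbon atoms. Starting from the carbon that bears the methyl group, C11, the ring runs through N7, C3, C8, N4 and N5 and closes back on C11. C11 is flanked by two ring nitrogens, N7 and N5. C3 and C8 each carry one hydrogen and are bonded to each other. N4 and N5 form the adjacent pair of nitrogens. C11 and C8 stand opposite each other in the ring, with two atoms between them either way round: N7 and C3 on one side, N5 and N4 on the other.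

The alkene is `C[C:2](C1CC1)=[CH2:10]`. Its double bond C2-C10 joins a carbon with no hydrogen, C2, to a methylene end, C10. C2 carries a methyl group and a cyclopropyl group, and C10 carries two hydrogens.

The product is `C[C@:11]12[N:7]=[CH:3][C@H:8]([N:4]=[N:5]1)[CH2:10][C@@:2]2(C)C1CC1`. Two bonds form between the molecules: C11-C2 forms, and C8-C10 forms. C11 and C8 are now bridgeheads, linked by three bridges of two atoms each: N7 and C3, N5 and N4, C2 and C10. Within the old azine ring, C11-N5, N4-C8, C11-N7 and C3-C8 each drop to a single bond. N5-N4 rises to a double bond, and N7-C3 rises to a double bond. In the alkene part, C2-C10 drops to a single bond.

The new bond C11-C2 joins two carbons that each bear a methyl group, and C2 keeps its cyclopropyl group as well. The new bond C8-C10 joins a carbon bearing one hydrogen to a methylene carbon. The three-membered ring of the cyclopropyl group stands in the product as it is drawn in the alkene.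

At B3LYP-D3(BJ)/def2-SVP in the gas phase: electronic energies, counted from the complex of the two partners; a bond's progress is the share made of its change in Wiberg bond order between the path's two ends. The step has a barrier of 26.2 kcal/mol and a reaction energy of -2.4 kcal/mol. At the saddle point C11-C2 measures 2.38 Å (bond order 0.28) and C8-C10 measures 1.98 Å (bond order 0.49). On the mean the two forming bonds have come 42% of their way at the saddle point; the 210 steps of its class computed alike show a median of 42%, eight of ten between 39% and 44%: this step lies inside that span. Cut in two at their median reaction energy, -7.0 kcal/mol, these steps part so: the more downhill half has its saddle points at a median of 41%, the other half at 43%: in this class the bonds have come less far at the saddle points of the more downhill steps; this step is of the less downhill half. Three classes, computed alike and ordered by their median reaction energies, each with that median and, behind it, the median of how far the bonds have come at its saddle points: 205 steps of the kind a 1,3-dipolar cycloaddition of a nitrile sulfide to an alkyne: -75.4 kcal/mol, 18%; 43 steps of the kind a retro-Diels-Alder loss of an alkene from a bicyclooctadiene to an arene: -10.3 kcal/mol, 50%; this step's own class, 210 steps: -7.0 kcal/mol, 42%. Eight of ten or more of the steps of this step's class keep within 3 points of its median; allow for as much on a next step of the class; less far the more downhill that next step is. This step's reaction energy is better taken from ωB97M-V/def2-TZVP, which on the same geometries gives -9.0 kcal/mol. At ωB97M-V/def2-TZVP the median reaction energy for this step's class would be about -13 kcal/mol in place of -7.0 kcal/mol. At ωB97M-V/def2-TZVP the median reaction energy for the retro-Diels-Alder loss of an alkene from a bicyclooctadiene to an arene would be about -5 kcal/mol in place of -10.3 kcal/mol.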